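The first thought on seeing `CS/[CH:7]=[CH:2]/[CH:8]=[CH2:6].FC(F)C[CH:9]=[O:5]>>CS[C@H:7]1[CH:2]=[CH:8][CH2:6][O:5][C@@H:9]1CC(F)F` would go to the methylthio group on C7.

As drawn, from left to right, this step is a hetero-Diels-Alder reaction of a diene with a heterodienophile. Partner A is `[CH2:6]=[CH:8]/[CH:2]=[CH:7]/SC`, which bears C2, C6, C7 and C8, and partner B is `[O:5]=[CH:9]CC(F)F`, which bears O5 and C9. In the drawn product, C7-C9 and C6-O5 are new bonds, and they close a ring of six atoms that holds O5. C2-C8 rises to a double bond, while C7-C2 and C8-C6 each drop to a single bond. C9-O5 drops to a single bond as well. The methylthio group and the difluoroethyl group end up on neighbouring ring carbons, C7 and C9.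

The forecaster reasoned that the sulfur group would raise the occupied orbital of the diene and send electron density toward C2 and C6. It reasoned that the difluoroethyl group would make C9 a better electrophile. The forecaster concluded that the electronically comfortable pairing would join C6 to C9. To the forecaster, the drawn pairing of C7 with C9 and C6 with O5 was the mismatched one. It concluded that the barrier should carry the cost of that mismatch. The forecaster assumed that any imbalance between the two forming bonds should stay slight, since C7 would be a less nucleophilic diene carbon than the best one. It judged that both distances should lie in the range of pericyclic transition states. The forecaster pictured a central transition state.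

The calculation locates a saddle point with a single imaginary frequency of 552i cm-1, and along the path the bonds change in one stage. The optimised structure has a C7-C9 distance of 2.11 Å at the transition state. The forecast of 2.18 Å for C7-C9 came out 0.07 Å too long, which counts as a hit. On the oxygen side, the saddle point has a C6-O5 distance of 1.95 Å. The forecast of 2.12 Å for C6-O5 came out 0.17 Å too long. In the finished ring these contacts have become a C7-C9 distance of 1.54 Å at the product end of the path and a C6-O5 distance of 1.41 Å.

How far have the bonds come? The bond orders are of Wiberg's kind, in the IAO basis and the charges are IAO charges. The bond order of C7-C9 at the transition state, 0.44, and that of C6-O5, 0.41, are about the same. C7-C9 has made 45% of its change in bond order at the transition state, and C6-O5 has made 43% of its change in bond order. Along the path C7-C9 and C6-O5 change together. Along the four-carbon chain of partner A, the saddle point has a C2-C8 bond order of 1.46 at the transition state, a C7-C2 bond order of 1.36 and a C8-C6 bond order of 1.41. The carbonyl unit of partner B shows a C9-O5 bond order of 1.41. The two forming bonds have made 44% of their change in bond order on average. The blind forecast that the transition state would be central holds: this is a central transition state.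

The atoms at the ends of the new carbon-oxygen bond can be followed along the path. On O5 the computed values are a charge of -0.37 e on O5 at the reactant end of the path and a charge of -0.44 e on O5 at the transition state. On C6 they are a charge of -0.28 e on C6 at the reactant end of the path and a charge of -0.12 e on C6 at the transition state. Between the two partners, the gap from the HOMO of partner B to the LUMO of partner A at B3LYP-D3(BJ)/def2-SVP, 6.7 eV, is larger than the gap from the HOMO of partner A to the LUMO of partner B at B3LYP-D3(BJ)/def2-SVP, 4.3 eV.

The energies remain. What follows is electronic energy at B3LYP-D3(BJ)/def2-SVP in the gas phase, with each barrier counted from the separated molecules, wherever nothing else is named. For the step as a whole, the calculation gives a -27.9 kcal/mol reaction energy at B3LYP-D3(BJ)/def2-SVP in the gas phase, in electronic energy, between the separate, relaxed molecules of the two sides. Evaluated with another functional on the same structures, the climb comes to a barrier of 21.1 kcal/mol at PBE0-D3(BJ)/def2-TZVP//B3LYP-D3(BJ)/def2-SVP in the gas phase, in electronic energy, above the separated molecules. A further evaluation gives a barrier of 24.8 kcal/mol at ωB97X-D/6-311+G(d,p)//B3LYP-D3(BJ)/def2-SVP in the gas phase, in electronic energy, above the separated molecules. With a third basis and functional pairing, the figure is a barrier of 27.4 kcal/mol at ωB97X-D/def2-TZVP//B3LYP-D3(BJ)/def2-SVP in the gas phase, in electronic energy, above the separated molecules. The method that supplied the geometries yields a barrier of 17.3 kcal/mol at B3LYP-D3(BJ)/def2-SVP in the gas phase, in electronic energy, above the separated molecules. The blind forecast of 23.0 kcal/mol for the barrier in electronic energy above the separated molecules at B3LYP-D3(BJ)/def2-SVP in the gas phase came out 5.7 kcal/mol too high.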